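A: How high is the barrier when this ring moves?

B: Look at the drawing first. `c1(=O)n(c(=O)c2c(n1CCC)[nH][c:3]([CH:4]1[CH2:9][CH2:7][NH:6][CH2:2][CH2:5]1)[n:1]2)CCC` The moving part is the six-membered ring C5-C2-N6-C7-C9-C4, with N6 as its only nitrogen. Through C3, C4 carries a fused group: an imidazole ring joined to a six-membered ring with carbonyl groups and propyl chains.

A: What does the motion amount to?

B: What happens here is a piperidine ring passing out of its chair.

A: Where do the numbers come from?

B: The origin of energies and coordinates is OrbMol v2, which is a neural network potential.

A: How does the ring stand at the start?

B: In the chair, H6 on N6 is axial and C3 on C4 is axial. Whether this chair is the lower of the two was not computed.

A: The forecaster, shown only the drawing and the motion, began from the parent ring with one nitrogen, where leaving a chair for a twist-boat passes a half-chair-like barrier. It judged this start not the best chair, with the large fused group sitting axial on C4 and crowded by the axial hydrogens two positions away, though turning edge-on softened that, while the axial H6 on N6 cost little. It reasoned that distorting toward the twist-boat moved C3 out of this crowded position and released part of the strain, lowering both the barrier and the end energy against the parent ring. The nitrogen, with fewer eclipsing partners than a methylene group, eased torsional strain as well. Since C4 and N6 faced each other across the ring, a boat-like shape brought the imidazole nitrogen-hydrogen or its neighbour nearer to N6, giving a weak attractive contact that slightly stabilised the end form. The propyl chains and carbonyl groups it set aside as remote and passive. It committed to a barrier and an end form both under the parent ring's values.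

A: What did the calculation find?

B: Barriers count from the starting minimum, in gas-phase electronic energy, unless said otherwise.

A: And the barrier?

B: The computation finds a barrier of 11.2 kcal/mol in electronic energy. The path was followed from a single initial conformer.

A: And with thermal terms?

B: The same saddle point carries 10.9 kcal/mol as the free energy of activation at 298 K (low modes treated after Grimme).

A: Where does the ring go?

B: From the chair the ring goes over to a twist-boat. A turn about C3-C4 comes with the motion. The total pucker of the ring reads 0.55 Å in the transition state, against 0.54 Å in the chair and 0.75 Å in the twist-boat.

A: Where does the step end?

B: The step ends 5.5 kcal/mol above its start in electronic energy. In free energy at 298 K the end lies at 4.9 kcal/mol against the start. Add 5.7 kcal/mol in electronic energy for the reverse step.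

A: What reference stands behind these numbers?

B: The potential imitates ωB97M-V with def2-TZVPD.

A: What was left out?

B: Other ways out of this chair, and the other chair, were not computed.

A: How did the forecast fare?

B: On the barrier in electronic energy the forecaster gave 8.5 kcal/mol, which is 2.7 kcal/mol too low. The guess for the end minus the start in electronic energy, 3.5 kcal/mol, came out 2.0 kcal/mol too low.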